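Read off the drawing `[H]/[N:2]=[C:4](\C)[CH:1]=[C:3]=[NH:9]`, the reactant is an open chain. N2 is an imine nitrogen that carries one hydrogen and is double-bonded to C4. C4 bears a methyl group and is singly bonded to C1, a carbon with one hydrogen. C1 is double-bonded to C3, and C3 is double-bonded to N9, which also carries a hydrogen. The two nitrogens are the two termini of the chain. In the product `C[c:4]1[nH:2][nH+:9][c-:3][cH:1]1` they are joined, so one new bond, N2-N9, forms and a five-membered ring results. As drawn, that ring has a formal positive charge on N9 and a formal negative charge on C3, and the methyl group stays on C4.

What would one make of this from the structures alone? The forecaster reasoned that the product should be a high-energy species, trading a strong cumulated system for a weak bond between two nitrogens. It reasoned that both nitrogens carry lone pairs, so pushing them together should be repulsive. The forecaster thought that the C1-C3-N9 unit would have to bend strongly and that the hydrogen on N9 would have to swing round. The methyl group was expected to change little. From an unfavourable reaction energy plus an intrinsic cost for joining two nitrogens, the forecaster inferred a high barrier. It reasoned that the transition state should look like the ring, so that the forming distance should be fairly short.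

The energies are electronic energies at B3LYP-D3/TZVP in the gas phase, each side as the set optimised it: the energies and the saddle point come from the RGD1 data set, which assigned the saddle point to this reaction with a trained classifier and reports no path followed from it at a DFT level. Ours are the bond orders (Wiberg, IAO basis) and the IAO charges, at B3LYP-D3(BJ)/def2-SVP on the set's geometries.

At the saddle point the reacting atoms form a ring of five atoms, and the optimised structure has an N2-N9 distance of 1.81 Å at the transition state. The forecast of 1.90 Å for N2-N9 was 0.09 Å too long, which counts as a hit. How far has the new bond come there? The analysis shows N2-N9 with a bond order of 0.55, and N2-N9 stands at 53% of its change in bond order. The ring skeleton has C4-N2 with a bond order of 1.49, C4-C1 with a bond order of 1.34 and C1-C3 with a bond order of 1.42. The remaining ring bond is N9-C3 with a bond order of 1.81. On its place between the two sides, the saddle point is central.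

Now the energies. The calculation gives a barrier of 38.1 kcal/mol above the reactant. As for that height, the blind forecast of 48.0 kcal/mol for the barrier was 9.9 kcal/mol too high. Comparing the two sides yields a reaction energy that comes to 28.9 kcal/mol. For the ring opening again, the computed figure is a reverse barrier of 9.3 kcal/mol above the product.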